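I write out the step before anything else: `CCC[NH2+:4][C@:2]([O-:3])(c1sc(SC(C)C)c(C#N)c1Nc1ccc(cc1)Cl)OCC(F)(F)F.[nH:11]1cccc[c:7]1=[O:1]>>c1(c(c(SC(C)C)sc1[C@@:2](OCC(F)(F)F)([OH:3])[NH:4]CCC)C#N)Nc1ccc(cc1)Cl.c1cc[n:11][c:7]([OH:1])c1`. At first sight the forecaster pictured the pyridone as a shuttle working on both ends of the substrate. The drawing shows a proton relay through 2-pyridone which converts a zwitterionic tetrahedral adduct into the neutral form.

I read the drawing next, and I commit to what it shows. In the substrate, N4 carries the positive charge and H4. O3 sits on C2 and carries the negative charge. In the pyridone, N11 carries H11, and O1 is doubly bonded to C7. In the products, O3 holds the former H11 and O1 holds the former H4. So two bonds form, O3-H11 and H4-O1. Two bonds break, N4-H4 and N11-H11. That settles the bookkeeping.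

Now I follow the forecaster's reasoning, one link at a time. The forecaster judged the charge-separated substrate to be a very poor resting state. It reasoned that O3 should be a strongly basic alkoxide and that N4 should be an acidic ammonium. It pictured the two protons shifting with very little motion of the heavy atoms. The forecaster inferred a figure for the barrier from that picture. Then it turned to the two forming contacts with the pyridone. The forecaster argued that the pull of the alkoxide on H11 should be the driving half. It expected N11-H11 to be noticeably stretched at the transition state. It expected H4 to lag and to stay closer to N4. The forecaster reasoned that H4-O1 would be long at the transition state. It expected the same bond to be shortened below a normal contact. The forecaster reasoned that O1 would become more basic as N11 gave up its proton.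

That is the forecast. I go to the calculation.

The origin of both energies and geometries is a neural network potential named OrbMol v2. Values are gas-phase electronic energy, measured from the starting minimum, unless noted; in that minimum the molecules lie together as one complex.

I take the energy balance of the step, and the computation shows a -1.3 kcal/mol reaction energy from start to end of the path, the products staying together as one complex. The climb comes out as a barrier of 6.6 kcal/mol. The blind guess of 3.0 kcal/mol for the barrier lay 3.6 kcal/mol too low. The barrier belongs to one initial conformer.

I go to the saddle point now, one bond at a time. GFN2-xTB yielded the Wiberg bond orders. The two carbon-oxygen bonds get my attention there: the structure has a bond order of 1.16 for C2-O3 at the saddle and a bond order of 1.29 for O1-C7.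

Next I look around N4. The reactant side shows an N4-H4 length of 1.05 Å at the start of the path. The saddle point shows N4-H4 of length 1.35 Å at the saddle point and a bond order of 0.36 for N4-H4.

I move to O3 and work from the other side. The product side shows O3-H11 at 1.00 Å at the product end of the path. The saddle point shows an O3-H11 length of 1.34 Å at the saddle point and a bond order of 0.30 for O3-H11.

Now I come to the bond that holds H11 on the ring. The reactant side has N11-H11 of length 1.04 Å at the reactant end of the path. The saddle point has a bond order of 0.58 for N11-H11 in the transition structure and N11-H11 at 1.17 Å at the saddle point. The forecast of 1.25 Å for N11-H11 was 0.08 Å too long. I set the two bonds to nitrogen side by side: N11-H11 at the saddle point, 1.17 Å, is shorter than N4-H4, 1.35 Å.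

One bond remains, the one from O1 to H4. The product side has H4-O1 of length 1.00 Å at the end of the path. The saddle point has a bond order of 0.51 for H4-O1 in the transition state and H4-O1 at 1.16 Å in the transition state. The guess of 1.45 Å for H4-O1 was 0.29 Å too long. The guess that H4 would lag and stay closer to N4 did not hold: at the saddle point H4 is closer to O1, and it is H11 that lags. The potential mimics ωB97M-V/def2-TZVPD. The energy of the saddle point was lowered by three tenths of a kcal/mol, to match DFT on steps of this kind.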